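`[BH3-:5][NH3+:9].C/[N:1]=[CH:2]/CC(F)F`

Two bonds have to be made, H9-N1 and H5-C2, and two have to be broken, H9-N9 and B5-H5, in the reaction `[BH3-:5][NH3+:9].C/[N:1]=[CH:2]/CC(F)F>>[BH2:5][NH2:9].C[NH:1][CH2:2]CC(F)F`. As drawn, from left to right, this step is a transfer of two hydrogens from an amine borane to an imine. In `[BH3-:5][NH3+:9]` boron B5 and nitrogen N9 are joined directly; the drawing puts a negative formal charge on B5 and a positive one on N9, with H5 among the three hydrogens on boron and H9 among the three on nitrogen. In `C/[N:1]=[CH:2]/CC(F)F` N1 carries a methyl group, C2 carries one hydrogen and a carbon chain that ends in two fluorines, and the two atoms are joined by a double bond. Reading the labels across the arrow, H9 moves from N9 to N1 and H5 moves from B5 to C2, each atom of the imine receiving one hydrogen from the amine borane. C2-N1, drawn double, drops to a single bond. B5 and N9 stay bonded to each other, and each keeps two hydrogens in `[BH2:5][NH2:9]`. The methyl group stays on N1 and the fluorinated chain stays on C2 in `C[NH:1][CH2:2]CC(F)F`. What the drawing leaves open is the height of the climb, the place of the transition state along the path, and the timing of the four bonds against one another.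

What follows is electronic energy at B3LYP-D3(BJ)/def2-SVP in the gas phase wherever nothing else is named, with each barrier counted from the complex of the two partners. Bond orders are Wiberg bond orders in the IAO basis. The atoms to follow along the path are H9 and H5, each with its old and its new partner: 23% into the stretch of the path in which the bonds change, the electronic energy at B3LYP-D3(BJ)/def2-SVP in the gas phase stands at 12.0 kcal/mol above the complex of the two partners; H9-N1 is 1.64 Å long (bond order 0.15), H5-C2 is 1.82 Å long (0.11), H9-N9 is 1.06 Å long (0.75), B5-H5 is 1.23 Å long (0.84). Where does the transition state lie? The transition state comes at 45% of the stretch of the path in which the bonds change. The saddle point carries a barrier of 17.6 kcal/mol in electronic energy above the complex of the two partners at B3LYP-D3(BJ)/def2-SVP in the gas phase. Beside it stands a barrier of 22.6 kcal/mol in electronic energy above the complex of the two partners at ωB97M-V/def2-TZVP//B3LYP-D3(BJ)/def2-SVP in the gas phase. How far have the four bonds come at that saddle point? The four forming and breaking bonds have made 39% of their change in bond order at the transition state, on average: by that measure (under 40% early, over 60% late) it is early; where it lies on the way, in per cent of the stretch, is another measure. How does H9-N9 stand against H9-N1 there, and B5-H5 against H5-C2? At the transition state, H9-N9 and H9-N1 are about equally far along, and at the transition state, B5-H5 and H5-C2 are about equally far along. The path runs in one stage. Do H9-N1 and H5-C2 change one after the other or as a pair? Along the path H9-N1 and H5-C2 change together.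

Beyond the saddle point the bonds to read are H9-N9 and B5-H5: 97% into the stretch of the path in which the bonds change, the electronic energy at B3LYP-D3(BJ)/def2-SVP in the gas phase stands at 12.2 kcal/mol below the complex of the two partners; H9-N1 is 1.02 Å long (bond order 0.87), H5-C2 is 1.11 Å long (0.86), H9-N9 is 2.01 Å long (0.04), B5-H5 is 1.88 Å long (0.07). At 97% of that stretch the path is not yet at its end: the energy there lies 8.5 kcal/mol above the minimum at the product end of the path. The step comes out with a reaction energy in electronic energy between the minima at the two ends of the path at B3LYP-D3(BJ)/def2-SVP in the gas phase that comes to -20.7 kcal/mol.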